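Student: Going through `CC12CC(C1)[O:4][CH2:1]2>>CC12CC(C1)[O+:4]=[C-:1]2.[H][H]`, what happens to the bonds, and what barrier does the step have?

Tutor: H1a-H1b forms, C1-H1a and C1-H1b break, and O4-C1 rises to a double bond. In this step, as in every member of its class, a hydrogen-hydrogen bond forms, two carbon-hydrogen bonds break and a carbon-oxygen single bond becomes a double bond; the members are steps that start from one molecule, all from two public data sets and recomputed here. The class takes in which changing bonds share an atom and leaves out all else in a structure; in size the members go up to 8 non-hydrogen atoms. The reactant `CC12[CH2:1][O:4]C(C1)C2` is a bicyclic ether with seven non-hydrogen atoms. One bridgehead is a quaternary carbon that carries a methyl group; the other is a methine carbon bonded to O4. Two methylene groups, each a single-carbon bridge, join the bridgeheads, and with them they make a four-membered ring. The third bridge is O4 and C1, and it closes a five-membered ring with each of the methylene bridges. C1 is a methylene carbon between O4 and the quaternary bridgehead, and H1a and H1b are its two hydrogens, so the two hydrogens that pair up start on one atom. O4 bears no hydrogen. At the saddle point three of the four named atoms, C1, H1a and H1b, form a ring, and O4 lies outside it. In the product `CC12[C-:1]=[O+:4]C(C1)C2` C1 bears no hydrogen; it has a double bond to O4 and a formal negative charge, and O4 has a formal positive charge. The other product, `[H][H]`, is molecular hydrogen. In this class one molecule passes through the saddle point; level, geometries and harmonic frequencies: B3LYP-D3(BJ)/def2-SVP; an ideal gas, 298.15 K, 1 atm; barriers count from the minimum at the reactant end of the path. To the electronic barrier are added the changes in zero-point energy and thermal enthalpy and the entropy term, which is minus the temperature times the change in entropy. For this step the calculation gives 88.1 kcal/mol in electronic energy and 81.2 kcal/mol in free energy: its correction is -6.9 kcal/mol. -0.3 kcal/mol is the entropy term by itself: translation and nearly all rotation of the single molecule carry through to the saddle point unchanged. 64 of this class's steps give a median correction of -6.5 kcal/mol; their middle four fifths span -7.2 kcal/mol to -6.1 kcal/mol; the step told here lies inside that range. On a further step of the class take 6.5 kcal/mol off the electronic barrier and keep a margin of 0.7 kcal/mol: that held in at least four of five counted steps. Applied here the rule yields 81.6 kcal/mol, the calculation 81.2 kcal/mol; that leaves 0.4 kcal/mol, which is inside the margin.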